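`CC(C)(C)[C:5]1=[C:9](c2cccnc2)[C:3](=[O:4])[C:6](=[O:8])[O:7]1`

Two groups stand on the reacting atoms of this case: a tert-butyl group on C5 and, on C9, a pyridine ring joined through the carbon two bonds away from its nitrogen. The reaction as drawn is `CC(C)(C)[C:5]1=[C:9](c2cccnc2)[C:3](=[O:4])[C:6](=[O:8])[O:7]1>>CC(C)(C)[C:5]([C:9](c1cccnc1)=[C:3]=[O:4])=[O:7].[C-:6]#[O+:8]`. As drawn, from left to right, this step is a loss of carbon monoxide from a furan-2,3-dione to an alpha-oxoketene.

The reactant `CC(C)(C)[C:5]1=[C:9](c2cccnc2)[C:3](=[O:4])[C:6](=[O:8])[O:7]1` holds a five-membered ring of four carbons and one oxygen, running C5, C9, C3, C6, O7 and back to C5. C5 and C9 share the ring's carbon-carbon double bond. C3 bears the ketone oxygen O4. C6 bears the carbonyl oxygen O8 and is bonded to the ring oxygen O7, so C6 is the carbonyl carbon of a cyclic ester, and the two carbonyl carbons C3 and C6 are neighbours. O7 links C6 to C5. No ring atom bears a hydrogen.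

Two bonds break: O7-C6 and C6-C3. These are the two ring bonds at C6, so the ring opens and C6 departs with O8 as its only partner. C6-O8 is drawn double in the reactant and triple in the carbon monoxide `[C-]#[O+]`.

The open-chain product `CC(C)(C)[C:5](=[O:7])[C:9](=[C:3]=[O:4])c1cccnc1` has a new ketone at C5, which keeps its tert-butyl group: O7-C5 rises to a double bond, and C9-C5 drops to a single bond. C3-C9 rises to a double bond, and C3, with O4 on it, is now the carbonyl carbon of the ketene. C9 bears the pyridine ring and the new ketone carbon C5.

On geometries from B3LYP-D3(BJ)/def2-SVP throughout: electronic energies in the gas phase, with barriers from the reactant at its lowest located minimum. At B3LYP-D3(BJ)/def2-SVP this step's barrier is 34.2 kcal/mol, at ωB97M-V/def2-TZVP 33.6 kcal/mol: a move by -0.6 kcal/mol. The class's own record, 219 steps computed alike: a median move of -0.5 kcal/mol, eight of ten from -2.4 kcal/mol to +0.3 kcal/mol: this step lies inside that span. Between B3LYP-D3(BJ)/def2-SVP and ωB97M-V/def2-TZVP the class's median move is small, -0.5 kcal/mol: on a next step of this class computed alike it is the allowance that counts: 1.9 kcal/mol around the barrier at B3LYP-D3(BJ)/def2-SVP with the median added, as in eight of ten or more of these steps. On this step itself 34.2 kcal/mol with the median added gives 33.7 kcal/mol, 0.1 kcal/mol from the 33.6 kcal/mol at ωB97M-V/def2-TZVP: within that allowance.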